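Only the drawn structures, the bonds that change, the level and the medium lay before the forecaster; no number of the calculation did. The reaction as drawn is `C[Si](C)(C)[N:5]=[N+:1]=[N-:4].C[C:2]([N+](=O)[O-])=[CH2:6]>>C[Si](C)(C)[N:5]1[N:1]=[N:4][C@:2](C)([N+](=O)[O-])[CH2:6]1`. As drawn, from left to right, this step is a 1,3-dipolar cycloaddition of an azide to an alkene. Partner A is `C[Si](C)(C)[N:5]=[N+:1]=[N-:4]`, which bears N1, N4 and N5, and partner B is `[CH2:6]=[C:2](C)[N+](=O)[O-]`, which bears C2 and C6. On partner A the trimethylsilyl group stands on N5, N1 is the central nitrogen and N4 is the terminal one. On partner B the methyl and nitro groups both stand on C2, while C6 is a methylene end. Two bonds form, N5-C6 and N4-C2, and they close a ring of five atoms made up of N5, N1, N4, C2 and C6. N5-N1 drops to a single bond, and C6-C2 drops to a single bond as well. C2 ends up bonded to N4, C6, the methyl carbon and the nitro nitrogen.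

From these structures the forecaster reasoned that the nitro group would pull electron density out of the alkene and that C6 would become the open, electrophilic site. The forecaster assumed that N5 would be the nucleophilic end of the azide, so N5-C6 should be the leading bond. The forecaster judged C2 to be less electrophilic, so N4-C2 should stay the longer of the two contacts at the transition state. The silyl group on N5 should add a cost at N5-C6 and leave that order unchanged. The forecaster argued that activation by the nitro group would ease the barrier, while the groups at C2 and N5 would add to it. The forecaster judged that a figure for the barrier should come from this balance, and that the lengths of both forming bonds should show a clear difference between them. The forecaster concluded that this difference and that barrier would make the transition state central.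

Now to the calculation. The level is PBE0-D3(BJ)/def2-TZVP//B3LYP-D3(BJ)/def2-SVP in the gas phase, the energies are given in electronic energy and a barrier is counted from the separated molecules, unless something else is named. The step as a whole comes out with a reaction energy that comes to -23.2 kcal/mol between the separate, relaxed molecules of the two sides, in electronic energy at PBE0-D3(BJ)/def2-TZVP//B3LYP-D3(BJ)/def2-SVP in the gas phase. How high does the path climb on the way to the ring? The barrier in electronic energy above the separated molecules in the gas phase, always with the saddle point and the minima on both sides as optimised at B3LYP-D3(BJ)/def2-SVP, comes to 12.6 kcal/mol at B3LYP-D3(BJ)/def2-SVP, 20.1 kcal/mol at B3LYP/6-31G(d), 11.6 kcal/mol at B3LYP-D3(BJ)/6-31G(d), 12.0 kcal/mol at PBE0-D3(BJ)/def2-SVP and 15.9 kcal/mol at PBE0-D3(BJ)/def2-TZVP. The blind forecast of 17.0 kcal/mol for the barrier in electronic energy above the separated molecules at PBE0-D3(BJ)/def2-TZVP//B3LYP-D3(BJ)/def2-SVP in the gas phase was 1.1 kcal/mol too high, which counts as a hit.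

What does reaching the saddle point ask of each partner? The electronic distortion energy of partner A at B3LYP-D3(BJ)/def2-SVP in the gas phase, 23.6 kcal/mol, is larger than that of partner B, 10.6 kcal/mol. The same geometry carries an electronic interaction energy of -21.7 kcal/mol between the two distorted partners at the transition state at B3LYP-D3(BJ)/def2-SVP in the gas phase.

Next come the distances across the ring of five reacting atoms. For the bond to the methylene end, the optimised saddle point has N5-C6 measuring 1.99 Å at the transition state, and the path ends with N5-C6 measuring 1.47 Å at the product end of the path. The blind forecast of 2.15 Å for N5-C6 at the transition state was 0.16 Å too long. At the nitro-bearing carbon the calculation shows N4-C2 measuring 2.20 Å, and the path ends with N4-C2 measuring 1.49 Å at the product end of the path. The blind forecast of 2.45 Å for N4-C2 at the transition state was 0.25 Å too long.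

Next, the bonding itself: bond orders are Wiberg bond orders in the IAO basis and charges are IAO charges, at B3LYP-D3(BJ)/def2-SVP. The bond order of N5-C6 at the transition state, 0.45, is larger than that of N4-C2, 0.32. The remaining ring bonds carry an N5-N1 bond order of 1.44 at the transition state, a C6-C2 bond order of 1.43 and an N1-N4 bond order of 2.12. How far does this place the two new bonds? N5-C6 has covered 46% of the way to its product bond order, and N4-C2 has covered 32% of the way to its product bond order. On average the two forming bonds stand at 39% of their change in bond order. Along the path the bonds change in one stage. The blind forecast that the transition state would be central does not hold: the saddle point is early.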